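What would you think on seeing these structures for the first time? The forecaster thought of a four-centre shift in a closed cycle of atoms. Here is the reaction with its labels: `[H]/N=[C:9](/N)[CH:2](O)[CH2:4][O:6]CC>>O[CH:2]=[CH2:4].[H]/N=[C:9](/N)[O:6]CC`. Read it slowly. In the reactant `[H]/N=[C:9](/N)[CH:2](O)[CH2:4][O:6]CC` the amidine carbon C9 is bonded to C2, which carries a hydroxyl group. C2 is bonded to the methylene carbon C4, and C4 is bonded to the ether oxygen O6, which carries an ethyl group. On the product side you find two molecules, `[CH2:4]=[CH:2]O` and `[H]/N=[C:9](/N)[O:6]CC`. What has to happen to the bonds? C9-O6 forms, C2-C9 breaks, C4-O6 breaks, and C2-C4 rises to a double bond.

Now the reasoning from the structures alone. The forecaster reasoned that a cyclic array of four atoms could not align the migrating bonds well. It reasoned that the trigonal amidine carbon would not be an eager acceptor of an electron pair from the ether oxygen. The hydroxyl group was expected to help the developing double bond somewhat, and the two nitrogens were expected to steady the positive character arising at C9. Even so, the forecaster pictured no polar and easy route without a catalyst, so the barrier was expected to be that of a costly shift of this type. The forecaster judged the trade of bonds to be roughly balanced in energy, so the transition state should lie in the middle of the path. The breaking bond from C4 to oxygen was expected to be clearly stretched there, and the forming bond from C9 to oxygen should be slightly shorter than that.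

Time to see what the calculation has. You begin with geometry. At the saddle point the reacting atoms form a ring of four atoms, and the path runs in one stage. How long is the new bond there? The optimised structure has C9-O6 at 1.71 Å at the transition state, on its way to C9-O6 at 1.36 Å at the product end of the path. For this distance, the blind forecast of 1.95 Å for C9-O6 at the transition state is 0.24 Å longer than the calculated value. And the bond between carbon and oxygen that is being given up? It starts as C4-O6 at 1.41 Å at the reactant end of the path, and the saddle point shows C4-O6 at 1.94 Å at the transition state. The forecast of 2.05 Å for C4-O6 is 0.11 Å longer than the calculated value and counts as a hit. The third bond of the set is found as C2-C9 at 1.53 Å at the reactant end of the path and as C2-C9 at 1.99 Å at the transition state.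

How high is the climb? A word on conventions for you to note: barriers are counted from the minimum at the reactant end of the path; unless something else is named they are given in electronic energy, in the gas phase, at ωB97M-V/def2-TZVP//B3LYP-D3(BJ)/def2-SVP. The computed path has a barrier in electronic energy above the minimum at the reactant end of the path at ωB97M-V/def2-TZVP//B3LYP-D3(BJ)/def2-SVP in the gas phase that comes to 83.4 kcal/mol. On the height of the climb, the blind forecast of 58.0 kcal/mol for the barrier in electronic energy above the minimum at the reactant end of the path at ωB97M-V/def2-TZVP//B3LYP-D3(BJ)/def2-SVP in the gas phase lies 25.4 kcal/mol under the calculated value. Across the whole step the calculation finds a reaction energy of 5.2 kcal/mol in electronic energy between the minima at the two ends of the path at ωB97M-V/def2-TZVP//B3LYP-D3(BJ)/def2-SVP in the gas phase. At this level, the step lies uphill of the rough balance that the forecaster expected.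

That leaves the question of where on the path the saddle point sits. You need one more convention: charges are IAO charges and bond orders are Wiberg bond orders in the IAO basis, at B3LYP-D3(BJ)/def2-SVP. Take the bonds one at a time. C9-O6 has made 54% of its change in bond order at the transition state. C2-C9 has made 52% of its change in bond order. C4-O6 has made 60% of its change in bond order. The carbon pair within the ring shows a bond order of 1.31 for C2-C4. Over the set, the three forming and breaking bonds have made 55% of their change in bond order on average. As to the position, the blind forecast that the transition state would be central holds: this is a central transition state.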